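`COC[C@H:5](C)[CH2:9][O:1][C:2](C)=[O:3]>>COC[C:5](C)=[CH2:9].C[C:2](=[O:1])[OH:3]`

`CN(C)C(=O)[C@@H:5](C)[CH2:9][O:1][C:2](C)=[O:3]>>C[C:2]([OH:3])=[O:1].CN(C)C(=O)[C:5](C)=[CH2:9]`

The two reactions drawn here belong to one class: read from left to right, each is an ester pyrolysis (syn elimination of an acid from a carboxylic or carbonic ester).

Both reactions share one reacting core. Each reactant is an acetate ester whose single-bonded oxygen O1 carries the methylene carbon C9; C9 is joined to C5, and C5 bears H5, a methyl group and one other group. The acetyl part holds C2, bonded to O1 and to the carbonyl oxygen O3. For the methoxymethyl member and the dimethylcarbamoyl member alike, the drawing shows the same change: H5-O3 forms, H5-C5 breaks and C9-O1 breaks. C5-C9 rises to a double bond, O1-C2 rises to a double bond, and C2-O3 drops to a single bond. At the transition state, H5, O3, C2, O1, C9 and C5 form a ring of six atoms. The one group that is changed stands directly on C5, a reacting atom. The methoxymethyl member has there a methylene carbon bonded to C5 and carrying a methoxy oxygen; the dimethylcarbamoyl member has an amide carbonyl carbon bonded to C5. Each reaction gives acetic acid, in which O3 bears the former H5, and an alkene in which C5 carries the methyl group and the changed group, while C9 is a terminal methylene.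

The geometries come from the gas phase for both media; no lower barrier is named where the two lie within 1.0 kcal/mol; a barrier means, for both members, the height above the reactant at its lowest located minimum; the barriers are given in electronic energy, all of them at B3LYP-D3(BJ)/def2-SVP.

The methoxymethyl member comes to a barrier of 50.0 kcal/mol in the gas phase, the dimethylcarbamoyl member to one of 48.6 kcal/mol: the two lie 1.4 kcal/mol apart, and the dimethylcarbamoyl member has the lower barrier.

In a conductor-like polarizable continuum model of acetonitrile one finds a barrier of 49.1 kcal/mol for the methoxymethyl member and of 47.6 kcal/mol for the dimethylcarbamoyl member; the gap is 1.5 kcal/mol, and the lower barrier is the dimethylcarbamoyl member's.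

The barriers move by -0.9 kcal/mol for the methoxymethyl member and by -1.0 kcal/mol for the dimethylcarbamoyl member between the gas phase and the conductor-like model of acetonitrile; taken as the dimethylcarbamoyl member's barrier less the methoxymethyl member's, the gap is -1.4 kcal/mol in the gas phase and -1.5 kcal/mol in the conductor-like model of acetonitrile, a move of 0.1 kcal/mol.

Among 195 counted pairs that 216 reactions of the class form, the same change of medium moves a barrier by 0.6 kcal/mol in the median and a pair's gap by 0.6 kcal/mol, sizes without sign; eight of ten gaps move by 1.4 kcal/mol or less; where the gap is called in the gas phase, in 136 pairs, the order holds in the conductor-like model of acetonitrile in 129, turns in none and is too close to call in 7; this pair is one of those counted.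

For a further pair of this class, take the gap in the gas phase as the estimate of the gap in the conductor-like model of acetonitrile, usually to within 1.4 kcal/mol; a barrier by itself moves by 0.6 kcal/mol in the median, no further than a gap (0.6 kcal/mol); what is counted is what the change of medium does to a pair's gap, not the error of the continuum model.

The gap of this pair moves by 0.1 kcal/mol, which lies within the 1.4 kcal/mol that covers eight cases of ten; and the order stands: the lower barrier is the dimethylcarbamoyl member's in the gas phase and in the conductor-like model of acetonitrile.

How often such an estimate holds was counted on some computed cases of the class; for further cases it may hold less often.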